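How does a methyl group get from a ring nitrogen to the ring carbon next to it, and what does that shift cost?

The reactant is `C[N+:2]1([CH3:8])C[CH-:5]1`. It is a ring of three atoms in which N2 bears a formal positive charge and two methyl groups, one of them C8. The neighbouring ring carbon C5 bears a formal negative charge. In the product `C[N:2]1C[C@@H:5]1[CH3:8]` both formal charges are gone, N2 keeps one methyl group, and C8 sits on C5.

Which bonds have to change? C8-N2 breaks and C8-C5 forms. N2 and C5 are bonded to each other in both structures, so C8, N2 and C5 are the reacting atoms, and at the transition state they form a ring of three atoms.

The data set of Grambow, Pattanaik and Green gives the saddle point and the energies at ωB97X-D3/def2-TZVP: electronic energies in the gas phase, each side as the set optimised it. Ours, at B3LYP-D3(BJ)/def2-SVP on the set's geometries, are the bond orders (Wiberg, IAO basis), the IAO charges and any energy named at that level. The set checked that the motion of the imaginary mode fits the bonds that change, and it reports no path followed down from the saddle point. In the set the step runs the other way round, from the side told here as the product; the barrier at the set's level is counted from the set's own energies of the saddle point and of the side told here as the reactant.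

Where does the methyl carbon sit at the saddle point? The optimised structure has 1.75 Å for C8-N2 and 1.95 Å for C8-C5 at the transition state. For reference, the calculation gives a C8-N2 distance of 1.46 Å in the reactant and a C8-C5 distance of 1.50 Å in the product.

What do the bond orders say about the two contacts of C8? They come out as a bond order of 0.54 for C8-N2 at the transition state and a bond order of 0.46 for C8-C5. On how much each has changed: C8-N2 has made 45% of its change in bond order, and C8-C5 has made 44% of its change in bond order.

Which side does the saddle point look like? On that question, the saddle point is central.

What becomes of the drawn charges? On the carbon drawn as the anion the computed charges are -0.49 e on C5 in the reactant and -0.31 e on C5 at the transition state. On the nitrogen drawn as the cation they are 0.04 e on N2 in the reactant and -0.16 e on N2 at the transition state.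

How high is the climb? The shift of the methyl group has a barrier above the reactant that comes to 54.2 kcal/mol.

How do the two sides compare in energy? The step comes with a reaction energy of -57.3 kcal/mol.

And the way back? The back reaction faces a 111.5 kcal/mol reverse barrier above the product.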